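`NC1[CH2:2][CH:6]1[OH:1].N[CH:8]=[CH2:5]`

Student: How high is the barrier of this step, and how does the number depend on the level at which it is evaluated?

Tutor: Start with the bonds. C5-H1 forms and C8-C2 forms, while O1-H1 breaks and C2-C6 breaks. Look at the whole reaction, `NC1[CH2:2][CH:6]1[OH:1].N[CH:8]=[CH2:5]>>NC([CH2:2][CH:8](N)[CH3:5])[CH:6]=[O:1]`. In `NC1[CH2:2][CH:6]1[OH:1]` the carbon C6 carries the hydroxyl group and belongs to a three-membered ring, with C2 as a ring neighbour. The partner `N[CH:8]=[CH2:5]` has a carbon-carbon double bond, and C8 bears the amino group. When the small ring opens, C2 is handed over to C8, the hydroxyl hydrogen H1 goes to C5, and C6 is left as the aldehyde carbon of `[CH3:5][CH:8](N)[CH2:2]C(N)[CH:6]=[O:1]`. C6-O1 rises to a double bond, and C8-C5 drops to a single bond. At the saddle point the reacting atoms form a ring of six atoms: O1, H1, C5, C8, C2 and C6.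

The saddle point and the minima on both sides were optimised at B3LYP-D3(BJ)/def2-SVP, and every other level is a single point on those geometries. Two things are open. What barrier does each level give? And what part does the dispersion term play?

A convention is needed here: energies are given in electronic energy at B3LYP-D3(BJ)/def2-SVP in the gas phase, unless something else is named, and a barrier is counted from the separated molecules. As for the climb to this saddle point, with the saddle point and the minima on both sides kept as optimised at B3LYP-D3(BJ)/def2-SVP, the barrier in electronic energy above the separated molecules in the gas phase comes to 27.2 kcal/mol at B3LYP-D3(BJ)/def2-SVP, 32.8 kcal/mol at B3LYP/def2-SVP and 37.1 kcal/mol at ωB97M-V/def2-TZVP.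

Now the differences against the geometry's own level. For the dispersion term, at B3LYP-D3(BJ)/def2-SVP, in electronic energy, the D3(BJ) dispersion term lowers the barrier, counted from the separated molecules, by 5.6 kcal/mol. For the remaining level, set against B3LYP-D3(BJ)/def2-SVP, ωB97M-V/def2-TZVP//B3LYP-D3(BJ)/def2-SVP raises the barrier, counted from the separated molecules, by 9.9 kcal/mol, both in electronic energy in the gas phase.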